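Let us start at the reactant end, with `CC1=C(N)[CH2:7][C-:4]=[NH+:5]1` on the board and nothing moved yet. We have a ring of five atoms. N5 carries a hydrogen and a formal positive charge and is drawn with a double bond to C4. C4 carries a formal negative charge and has no hydrogen at all. Its other neighbour in the ring is C7, a methylene carbon, and H7 is one of the two hydrogens there. The amino group and the methyl group stand on the remaining two ring carbons, which share a double bond.

Now the product, `Cc1c(N)[cH:7][cH:4][nH:5]1`. H7 has left C7 and stands on C4. So C7-H7 breaks and C4-H7 forms, and the hydrogen goes from one carbon to its direct neighbour. The three reacting atoms, C7, H7 and C4, make a ring of three atoms at the transition state. The formal charges on C4 and N5 are gone in the drawing of the product.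

What do we want to know? Where does H7 stand at the beginning of the stretch in which the bonds change, and what has the energy done by then? Where on that stretch does the transition state lie? How high is the barrier? And where does H7 stand near the product end?

Two conventions, so that we all read the numbers alike. For the energies, the level is B3LYP-D3(BJ)/def2-SVP in the gas phase and the energies are given in electronic energy, unless something else is named; a barrier is counted from the minimum at the reactant end of the path. For the bonding, the bond orders are of Wiberg's kind, in the IAO basis and the charges are IAO charges.

We look at H7 and its two carbons at the start of the stretch. The calculation gives that 3% into the stretch of the path in which the bonds change, the electronic energy at B3LYP-D3(BJ)/def2-SVP in the gas phase stands at 4.6 kcal/mol above the minimum at the reactant end of the path; C4-H7 is 1.87 Å long (bond order 0.06), C7-H7 is 1.12 Å long (0.86).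

Next we ask how the two bonds to H7 share the stretch. According to the calculation, along the path the bonds change in one stage. As for the individual bonds, C7-H7 reaches half of its change at 52% of the stretch of the path in which the bonds change, and C4-H7 reaches half of its change at 55% of that stretch.

Where is the top? The calculation finds that the transition state comes at 51% of that stretch, and judged by how far the bond changes have come, the transition state is central.

How high is it? For the path itself the calculation gives a barrier of 17.1 kcal/mol in electronic energy above the minimum at the reactant end of the path at B3LYP-D3(BJ)/def2-SVP in the gas phase. With single-point energies on the same geometries it gives a barrier of 17.4 kcal/mol in electronic energy above the minimum at the reactant end of the path at ωB97M-V/def2-TZVP//B3LYP-D3(BJ)/def2-SVP in the gas phase.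

Now we walk on past the top and look once again at H7, at its distance from C7 and from C4, close to the product end. There the calculation shows that 93% into the stretch of the path in which the bonds change, the electronic energy at B3LYP-D3(BJ)/def2-SVP in the gas phase stands at -6.3 kcal/mol above the minimum at the reactant end of the path; C4-H7 is 1.14 Å long (bond order 0.88), C7-H7 is 1.75 Å long (0.06).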